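Which bonds have to be made and broken in `CC(C[CH2:8][CH2:4][NH2:5])=[C:1]=[NH:2]>>CC1=[C:1]([NH2:2])[CH2:8]C1.[NH:5]=[CH2:4]`? C8-C1 and N2-H5 are the bonds to form, C4-C8 and N5-H5 the bonds to break. The steps of its class are taken from two public data sets and computed anew: those in which the same pattern of bonds between the same elements forms, breaks and changes in order.

What is the starting molecule? It is `CC(=[C:1]=[NH:2])C[CH2:8][CH2:4][NH2:5]`, an open chain with a primary amine at one end and a ketenimine unit at the other. N5 is the amine nitrogen and carries two hydrogens, of which H5 is one. Bonded to N5 is C4, a methylene carbon, and bonded to C4 is C8, a second methylene carbon. One further methylene group links C8 to the carbon that carries the methyl group and is double-bonded to C1. C1 bears no hydrogen: its two double bonds go to that carbon and to N2. N2 carries one hydrogen.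

Which atoms change partners? In the same step, H5 passes from N5 to N2 and C8 passes from C4 to C1. N2-C1 drops to a single bond, and C4-N5 rises to a double bond. At the saddle point the reacting atoms C8, C1, N2, H5, N5 and C4 form a ring of six atoms.

What comes out? Two molecules do. The new C8-C1 bond closes a ring of four carbon atoms in `CC1=[C:1]([NH2:2])[CH2:8]C1`, where C1 now bears an amino group and keeps a double bond to the methyl-bearing carbon. C4 and N5 leave as `C=N`.

Geometries from B3LYP-D3(BJ)/def2-SVP; on them electronic energies in the gas phase, barriers from the minimum at the reactant end of the path.

83.0 kcal/mol at M06-2X/def2-TZVP, 82.8 kcal/mol at ωB97M-V/def2-TZVP: this step's barrier moves by -0.2 kcal/mol between the two.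

In its class, 42 steps computed alike, the same change comes to +0.7 kcal/mol in the median and to between -0.6 kcal/mol and +1.6 kcal/mol in eight of ten: this step lies inside that span.

For a next step of this class computed alike: add the class's median to the barrier at M06-2X/def2-TZVP and allow for 1.3 kcal/mol: in eight of ten or more of these steps the sum lay that near the barrier at ωB97M-V/def2-TZVP.

This step's own sum, 83.7 kcal/mol, misses its barrier at ωB97M-V/def2-TZVP by 0.9 kcal/mol: within the allowance; with nothing added the two barriers lie 0.2 kcal/mol apart; this step is itself among the 42 steps counted.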